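`C[N+:2]([C-:5](c1c(F)c(F)c(F)c(F)c1F)[CH:7]=[CH2:6])=[CH2:3]`

A methyl group and a methylene end, C3, sit on the positively charged nitrogen N2 of this reactant, and N2 is also bonded to C5, the carbon with the formal negative charge: `C[N+:2]([C-:5](c1c(F)c(F)c(F)c(F)c1F)[CH:7]=[CH2:6])=[CH2:3]>>C[N:2]1[C:5](c2c(F)c(F)c(F)c(F)c2F)=[CH:7][CH2:6][CH2:3]1`. As drawn, from left to right, this step is a 1,5-electrocyclisation of a C-vinyl azomethine ylide.

What else does C5 carry? It bears a pentafluorophenyl group, a benzene ring with fluorine on each of its five remaining carbons, and a vinyl group made up of C7 and C6. C7 stands next to C5 and has one hydrogen. C6 is the terminal carbon of the vinyl group and has two hydrogens.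

Where do the substituents stand along the reacting chain? The chain runs C3, N2, C5, C7, C6, five atoms with a methylene end at each terminus. Neither C3 nor C6 bears a substituent. The methyl group stands on N2 and the pentafluorophenyl group on C5, both on inner atoms of the chain. C3 and C6 are unbonded in the reactant, with N2, C5 and C7 lying between them.

Which bonds change? C3-C6 forms, joining the two methylene ends. N2-C3 drops to a single bond. C5-C7 rises to a double bond. C7-C6 drops to a single bond.

What is new in the product? It has a ring of five atoms with one nitrogen, and the formal charges are gone. N2 is neutral, with three single bonds, one of them to the methyl group. C5 keeps the pentafluorophenyl group and is now an alkene carbon, and C3 and C6 are methylene groups of the ring.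

Electronic energies in the gas phase, barriers from the reactant at its lowest located minimum; both levels on geometries from B3LYP-D3(BJ)/def2-SVP. Between M06-2X/def2-TZVP and ωB97M-V/def2-TZVP this step's barrier moves by -1.8 kcal/mol: from 12.6 kcal/mol to 10.8 kcal/mol. Its class, 49 steps computed alike, has a median of -1.7 kcal/mol for that change, with eight of ten from -2.4 kcal/mol to -1.4 kcal/mol: this step lies inside that span. What to allow for on a next step of this class computed alike: 0.7 kcal/mol around the barrier at M06-2X/def2-TZVP with the class's median added, as in eight of ten or more of these steps. On this step itself 12.6 kcal/mol with the median added gives 10.9 kcal/mol, 0.1 kcal/mol from the 10.8 kcal/mol at ωB97M-V/def2-TZVP: within that allowance; with nothing added the two barriers lie 1.8 kcal/mol apart; this step is itself among the 49 steps counted.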